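The bonds to be made and broken stand in the labelled reaction, `COc1cccc([C:7](=[O:10])[CH:5]=[C:2]=[O:9])c1.C[C:3]#[CH:6]>>COc1cccc(-[c:7]2[o:10][cH:6][c:3](C)[c:2](=[O:9])[cH:5]2)c1`, and O10-C6 and C2-C3 are the two that have no counterpart on its left side. The two partners are `COc1cccc(C(=O)C=C=O)c1` and `C#CC`, and the product is `COc1cccc(-c2cc(=O)c(C)co2)c1`. As drawn, from left to right, this step is a [4+2] cycloaddition of an alpha-oxoketene with an alkyne to a 4H-pyran-4-one.

Take the oxoketene atom by atom. Its chain starts at the carbonyl carbon C7, which is double-bonded to O10, and runs through C5 to C2, which is double-bonded to both C5 and O9. C7 carries the aryl group, a phenyl ring with a methoxy group meta to the point of attachment. C5 carries one hydrogen. C2 carries no substituent beyond its two double-bonded neighbours. The reacting stretch of this molecule is therefore O10, C7, C5 and C2, with O10 at one end and C2 at the other. The alkyne is propyne: C3 and C6 are joined by a triple bond, C3 carries the methyl group and C6 carries the terminal hydrogen.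

Two bonds form. O10-C6 joins the oxygen end of the stretch to the hydrogen-bearing alkyne carbon, and C2-C3 joins the ketene carbon to the methyl-bearing alkyne carbon. As drawn, no bond between these atoms breaks outright, and the remaining changes are changes of order. O10-C7 drops to a single bond, C5-C2 drops to a single bond, C7-C5 rises to a double bond, and C6-C3 drops to a double bond. C2-O9 is a double bond in both drawings.

The ring of the product has six atoms, in the sequence O10, C6, C3, C2, C5, C7, and C7 is bonded back to O10. The aryl group stays on C7, next to O10. The methyl group stands on C3, next to C2, which holds O9. C5 and C6 each keep their hydrogen.

At B3LYP-D3(BJ)/def2-SVP in the gas phase: electronic energies, counted from the complex of the two partners; a bond's progress is the share made of its change in Wiberg bond order between the path's two ends. 21.7 kcal/mol is the barrier, -57.5 kcal/mol the reaction energy. At the saddle point O10-C6 measures 2.18 Å (bond order 0.20) and C2-C3 measures 2.10 Å (bond order 0.33). 24%: so far, on the mean, the two forming bonds have come at the saddle point; over 102 steps of the class, computed alike, the median is 24%, and the middle eight tenths run from 15% to 27%: this step lies inside that span. Cut in two at their median reaction energy, -58.8 kcal/mol, these steps part so: the more downhill half has its saddle points at a median of 21%, the other half at 26%: in this class the bonds have come less far at the saddle points of the more downhill steps; this step is of the less downhill half. Three classes computed alike, in the order of their median reaction energies, each with that median and with the median of how far the bonds have come at its saddle points: this step's class, 102 steps: -58.8 kcal/mol, 24%; a [2+2] cycloaddition of two ketenes to a cyclobutane-1,3-dione, 68 steps: -27.8 kcal/mol, 39%; a [2+2] cycloreversion of a beta-lactone to a ketene and a carbonyl compound, 164 steps: +25.2 kcal/mol, 62%. In 0 of every 100 steps of this step's class the bond that stands in O10-C6's place is further along at the saddle point than the one in C2-C3's, in 81 the other way round; in 19 the two are level or no call can be made; for this step no call can be made. On a next step of this step's class allow for 9 points to either side of the class's median: eight of ten or more of its steps lie within that; less far the more downhill that next step is.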